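How high is the barrier in `C[S:4]Cc1cccc(F)c1.COC(=O)[CH2:8][Br:2]>>COC(=O)[CH2:8][S@+:4](C)Cc1cccc(F)c1.[Br-:2]`, and what does its transition state look like?

The forecaster reasoned that two neutral molecules would end up here as a pair of ions. Let me set the scene before we follow that thought any further. As drawn, from left to right, this step is a bimolecular alkylation of a sulfide by an alkyl halide to a sulfonium salt. Partner A is `C[S:4]Cc1cccc(F)c1`, which bears S4, and partner B is `COC(=O)[CH2:8][Br:2]`, which bears Br2 and C8. Look at the drawing with me. S4 carries a methyl group and a benzyl group, and the ring of that benzyl group bears a fluorine. C8 is a methylene carbon, joined to Br2 on one side and to the ester group on the other. Two bonds change: S4-C8 forms and C8-Br2 breaks.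

Now follow the forecaster, who had only these drawings to go on. The forecaster judged S4 to be a moderately good nucleophile because the fluorinated ring would pull only mildly on the sulfur. The forecaster reasoned that C8 would be an activated primary carbon because the carbonyl next to it would help at the transition state. It assumed that bromide would be a good leaving group. The forecaster inferred a height for the barrier from these points and from the polar medium, which should favour a transition state carrying charge. The forecaster expected C8-Br2 to be stretched beyond a normal single bond, and it expected S4-C8 to be a bit longer than a typical carbon-sulfur single bond. The forecaster pictured both partial bonds stretched by similar proportions, and it concluded that the transition state should be central.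

Let us turn to the calculation and start with the geometry, which you can hold in your head. The path runs in one stage. The optimised structures fix the two ends of that path, with C8-Br2 measuring 1.98 Å at the reactant end of the path and S4-C8 measuring 1.83 Å at the product end of the path. At the saddle point the forming bond comes out with S4-C8 measuring 2.44 Å at the transition state. The forecast of 2.40 Å for S4-C8 was 0.04 Å too short, which counts as a hit. For the bond to bromine, the same structure has C8-Br2 measuring 2.50 Å. The forecast of 2.45 Å for C8-Br2 was 0.05 Å too short, which counts as a hit. The three reacting atoms enclose an angle S4-C8-Br2 of 173° at the transition state.

Next come the bonds and the atoms. The charges are IAO charges and the bond orders are of Wiberg's kind, in the IAO basis, at B3LYP-D3(BJ)/ma-def2-SVP (with p functions on hydrogen). The saddle point carries a bond order of 0.40 for S4-C8 at the transition state and a bond order of 0.44 for C8-Br2. S4-C8 has covered 41% of the way to its product bond order, and C8-Br2 has covered 54% of the way to its product bond order. The two forming and breaking bonds have made 48% of their change in bond order on average. As for the shape of this saddle point, the blind forecast that the transition state would be central holds: the transition state is central.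

Now take the atoms one at a time. S4 shows a charge of 0.06 e on S4 at the reactant end of the path and a charge of 0.33 e on S4 at the transition state. The carbon in the middle, C8, shows a charge of -0.30 e on C8 at the reactant end of the path and a charge of -0.22 e on C8 at the transition state. Br2 shows a charge of -0.08 e on Br2 at the reactant end of the path and a charge of -0.56 e on Br2 at the transition state. Counted by molecule, partner A has given up 0.41 e of charge at the transition state, and partner B has taken up 0.41 e of charge at the transition state. Turning to the orbitals of the two molecules, the gap from the HOMO of partner A to the LUMO of partner B at B3LYP-D3(BJ)/ma-def2-SVP (with p functions on hydrogen), 4.6 eV, is smaller than the gap from the HOMO of partner B to the LUMO of partner A at B3LYP-D3(BJ)/ma-def2-SVP (with p functions on hydrogen), 7.0 eV.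

Now we come to energy. What follows is free energy (harmonic, 1 M) at ωB97M-V/def2-TZVP on geometries from B3LYP-D3(BJ)/ma-def2-SVP (with p functions on hydrogen) in a conductor-like polarizable continuum model of acetonitrile wherever nothing else is named, with each barrier counted from the complex of the two partners; the geometries were optimised in that medium too. Reaching the saddle point means bending each partner into its shape there. For that distortion, the electronic distortion energy of partner A at B3LYP-D3(BJ)/ma-def2-SVP (with p functions on hydrogen) in a conductor-like polarizable continuum model of acetonitrile, 0.4 kcal/mol, is smaller than that of partner B, 23.9 kcal/mol. Between the bent partners, the calculation arrives at an electronic interaction energy of -17.0 kcal/mol between the two distorted partners at the transition state at B3LYP-D3(BJ)/ma-def2-SVP (with p functions on hydrogen) in a conductor-like polarizable continuum model of acetonitrile. Between the two ends of the path, the computed figure is a reaction energy of -2.9 kcal/mol in free energy (harmonic, 1 M) between the minima at the two ends of the path at ωB97M-V/def2-TZVP//B3LYP-D3(BJ)/ma-def2-SVP (with p functions on hydrogen) in a conductor-like polarizable continuum model of acetonitrile.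

That leaves the height you asked about. The barrier in free energy (harmonic, 1 M) above the complex of the two partners in a conductor-like polarizable continuum model of acetonitrile, always with the saddle point and the minima on both sides as optimised at B3LYP-D3(BJ)/ma-def2-SVP (with p functions on hydrogen), comes to 14.5 kcal/mol at B3LYP-D3(BJ)/ma-def2-SVP (with p functions on hydrogen), 14.1 kcal/mol at B3LYP-D3(BJ)/def2-TZVP, 20.2 kcal/mol at M06-2X/def2-TZVP, 16.6 kcal/mol at PBE0-D3(BJ)/def2-TZVP and 21.4 kcal/mol at ωB97M-V/def2-TZVP. The blind forecast of 18.0 kcal/mol for the barrier in free energy (harmonic, 1 M) above the complex of the two partners at ωB97M-V/def2-TZVP//B3LYP-D3(BJ)/ma-def2-SVP (with p functions on hydrogen) in a conductor-like polarizable continuum model of acetonitrile was 3.4 kcal/mol too low.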